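`CN(C)C(=O)[C@@]1(C)C[C@:4]2(C)[N:3]=[N:2][C@H:6]1[N:8]=[N:1]2>>CN(C)C(=O)[C@@]1(C)C[C:4](C)=[N:3][N:2]=[CH:6]1.[N:8]#[N:1]`

`CC1(C)C[C@@:4]2(C)[N:3]=[N:2][C@@H:6]1[N:8]=[N:1]2>>CC1(C)C[C:4](C)=[N:3][N:2]=[CH:6]1.[N:8]#[N:1]`

The two reactions shown share their class: either one, taken from left to right as drawn, is a retro-Diels-Alder loss of dinitrogen from the bridged adduct of an azine and an alkene or allene.

The dimethylcarbamoyl member and the methyl member share one skeleton on the left-hand side: a bicycle whose bridgeheads, C4 and C6, are linked by three bridges of two atoms each. One bridge is made of N3 and N2, a second of N1 and N8, each pair joined by a double bond. The third bridge is a methylene carbon bonded to C4 and a quaternary carbon bonded to C6. Each right-hand side holds two molecules: dinitrogen and a six-membered ring with two adjacent nitrogen atoms. The bonds C4-N1 and N8-C6 are gone there. N1-N8 is a double bond on the left-hand side and a triple bond on the right-hand side, where N1 and N8 make up the dinitrogen. In the ring, C4-N3 rises to a double bond, C6-N2 rises to a double bond, and N2-N3 drops to a single bond. The one changed group stands on the quaternary carbon. In the dimethylcarbamoyl member, that carbon bears a methyl group and the dimethylcarbamoyl group; in the methyl member, it bears two methyl groups. On both sides of each reaction, the changed group is on the atom next to C6, and the methylene carbon stands between that atom and C4.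

Right-hand side less left-hand side, taken between the separate, relaxed molecules of the two sides: that is either member's reaction energy; structures are not part of the comparison: reactants and products are those optimised at B3LYP-D3(BJ)/def2-SVP for both levels; which member has the lower, that is the more negative, reaction energy is said only for differences above 1.0 kcal/mol; the reaction energies compared are electronic ones, for the gas phase.

For the reaction energy at B3LYP/def2-SVP the calculation returns -41.9 kcal/mol for the dimethylcarbamoyl member and -37.9 kcal/mol for the methyl member; the two differ by 4.0 kcal/mol, with the dimethylcarbamoyl member the lower.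

The reaction energies at B3LYP-D3(BJ)/def2-SVP are -36.9 kcal/mol (the dimethylcarbamoyl member) and -32.5 kcal/mol (the methyl member); the dimethylcarbamoyl member's reaction energy is the lower of the two, by 4.4 kcal/mol.

The methyl member's reaction energy less the dimethylcarbamoyl member's equals the energy of an exchange on paper, in which the methyl member's reaction runs forwards and the dimethylcarbamoyl member's backwards.

From B3LYP/def2-SVP to B3LYP-D3(BJ)/def2-SVP, +5.0 kcal/mol is the shift of the dimethylcarbamoyl member's reaction energy and +5.4 kcal/mol that of the methyl member's; that takes the difference from +4.0 kcal/mol to +4.4 kcal/mol: a change of 0.4 kcal/mol.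

For 416 counted pairs from 385 reactions of the class, the median shift of a reaction energy is 5.3 kcal/mol in size, the median change of a difference 0.3 kcal/mol; eight in ten differences change by 0.6 kcal/mol or less; a lower member can be named at B3LYP/def2-SVP in 199 pairs: at B3LYP-D3(BJ)/def2-SVP the same member is lower in 170, the other in none, and the call is too close in 29; the pairs counted for the class include this pair.

Given a further pair from this class, carry the difference at B3LYP/def2-SVP over unchanged; eight times out of ten the difference at B3LYP-D3(BJ)/def2-SVP lies within 0.6 kcal/mol of that; in 170 of the 199 ranked pairs the lower member stays the same; a difference changes by 0.3 kcal/mol in the median, a reaction energy on its own shifts by 5.3 kcal/mol: at least twice as much; the accuracy of either level is not what these counts test.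

For this pair the rule is off by 0.4 kcal/mol, a miss within the 0.6 kcal/mol that covers eight pairs in ten; and the dimethylcarbamoyl member keeps the lower reaction energy from B3LYP/def2-SVP to B3LYP-D3(BJ)/def2-SVP.

How often such an estimate holds was counted on some computed cases of the class; for further cases it may hold less often.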